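Question: in `[H]/N=[N:2]\[O:7]C.N/[CH:9]=[CH:5]\N>>[H]/N=[N:2]\[CH:5](N)[CH:9](N)[O:7]C`, which has come furthest in its change of bond order at the transition state: the bond between the methoxy oxygen and the diazene nitrogen, or one of the two new bonds to the alkene carbons?

Answer: A diazene with a methoxy group on one nitrogen meets an alkene with an amino group on each carbon. N2-C5 forms, O7-C9 forms and O7-N2 breaks, and the reacting atoms make a ring of four at the transition state. In the calculation, at the reactant end of the path the two partners lie side by side in one complex.

The Wiberg bond orders (IAO basis, at B3LYP-D3(BJ)/def2-SVP) of the bonds that change, each at the reactant end of the path, at the transition state and at the product end: N2-C5 0.01, 0.46, 0.96; O7-C9 0.00, 0.18, 0.90; O7-N2 1.01, 0.40, 0.00; C5-C9 1.76, 1.26, 0.94. For the bonds of the methoxy oxygen, at the transition state O7-N2, which breaks, has gone through 60% of its change in bond order, the most among the bonds that form or break, and O7-C9, which forms, through 20%, the least. O7-N2 joins the methoxy oxygen to the diazene nitrogen, and O7-C9 joins that oxygen to an alkene carbon with an amino group. In the mode that belongs to the single imaginary frequency of 540i cm-1 at the transition state, N2-C5 has the largest share of the stretching of the three forming and breaking bonds: 44%.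

The IAO charges on the labelled atoms, at B3LYP-D3(BJ)/def2-SVP, in e, again at the reactant end of the path, the transition state and the product end: C5 -0.16, -0.08, 0.04; C9 -0.03, 0.10, 0.16; O7 -0.29, -0.54, -0.41; N2 0.07, 0.03, -0.13. O7 is the oxygen of the methoxy group, with its methyl carbon on one side, and O7 is more negative at the transition state than at either end of the path: by 0.25 e than at the reactant end, by 0.13 e than at the product end. C9 is the alkene carbon that takes up the methoxy oxygen, next to its own amino group, and the largest shift toward positive charge among the labelled atoms on the way to the transition state is C9's: 0.13 e. Reactant end of the path, transition state, product end: in that order, the sum of the Wiberg orders of the changing bonds that end at one atom: O7 (O7-C9 and O7-N2): 1.01, 0.58, 0.90, the transition state's the lowest of the three; C9 (O7-C9 and C5-C9): 1.76, 1.44, 1.84, the transition state's the lowest of the three. Of every 100 labelled atoms, in the steps computed for this set as this one was, that have two or more changing bonds and are more negative at the transition state than at either end of the path, the sum of these bonds' orders is lowest at the transition state, by 0.10 or more against both ends, in 95, neither lowest nor highest by that much in 5, and highest in 0; O7 is one of the 95 with the lowest sum at the transition state.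

For the passage of the methoxy group from nitrogen to carbon the calculation gives a barrier of 49.2 kcal/mol in electronic energy above the separated molecules at ωB97M-V/def2-TZVP//B3LYP-D3(BJ)/def2-SVP in the gas phase.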